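I begin with what stays put. Every bond at the start is still there at the end, and both ends of the step carry one drawing. First comes `c1ccc2[c:5]([cH:1]1)[c:6]([cH:10]cn2)-[c:9]1[c:7]([CH3:8])nn([cH:4]1)-c1ccccc1`, molecule A. Then comes `CCCC[S@@+]([O-])c1sc2nc(-c3nccs3)[cH:11][c:14](-[c:13]3[n:12]([CH3:18])c(Cl)n[cH:15]3)[c:16]2c1N`, molecule B.

The step, each time, is a biaryl-type turn through the plane. I read the drawings before I touch any energy. The source of the energies and geometries is OrbMol v2, a neural network potential. Each axis joins a carbon of an azole ring to a carbon of a pyridine ring, and each pyridine ring has a fused partner. Around both axes I find the same set of neighbours: one fused edge, one methyl-bearing ring atom, and a ring hydrogen on each of the others.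

Now the differences. Molecule A has a pyrazole on a quinoline, and a phenyl ring sits on the pyrazole nitrogen. Molecule B has an imidazole on a thienopyridine, with a thiazole ring and a butyl sulfinyl group out on the fused system. The methyl group hangs on carbon in one and on nitrogen in the other. Beyond the fusion atom, molecule A shows a ring hydrogen, H1, and molecule B shows an amino group on the thiophene ring.

I take molecule A first. Next to the axis of molecule A, C4 bears a hydrogen, C7 bears a methyl group, C10 bears a hydrogen and C5 belongs to a fused ring. In the flat form of molecule A C7 lines up with C10, and C4 with C5. The angle between the two ring planes of molecule A moves from about 50° through 0° at the top of the barrier to about 50°. At the top of the barrier the torsion angle C7-C9-C6-C5 of molecule A comes to 180°. Where C7 of molecule A passes C10, the nearest approach is H8···H10 at 2.06 Å. At the top of the barrier, where C4 of molecule A meets C5, H4···H1 is down to 1.72 Å. C9-C6 of molecule A is 1.47 Å in the starting form, 1.48 Å at the top of the barrier and 1.47 Å in the final form. The angle C9-C6-C10 of molecule A is 120° in the starting form, 119° at the top of the barrier and 120° in the final form. That gives me the geometry of the passage, and now I want its price. The scale is gas-phase electronic energy, from the first minimum. I read off a climb of 7.0 kcal/mol to the saddle point for molecule A. Each barrier comes from one starting conformer only. The end of molecule A lies at 0.0 kcal/mol against the start, which counts as level.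

I turn to molecule B and walk the same path. Around C13-C14 of molecule B, C16 belongs to a fused ring, C11 bears a hydrogen, N12 bears a methyl group and C15 bears a hydrogen. Going through the plane brings N12 of molecule B past C11 and C15 past C16. At the top of the barrier the twist of one ring against the other of molecule B comes to 13°; it is about 55° in the starting form and about 65° in the final form. On the edge where N12 of molecule B faces C11, the closest contact at the top of the barrier is H18···H11 at 2.02 Å. The energies give me a saddle point 12.5 kcal/mol above the start for molecule B. The end minus the start of molecule B is 0.0 kcal/mol, too little to call one the lower.

The potential approximates ωB97M-V with def2-TZVPD. I note what each climb covers. Each molecule has a single located saddle point here, and others may exist. Now I set the two climbs side by side. Molecule B has the higher barrier, 5.5 kcal/mol above that of molecule A. I hold the drawings up again and see a benzene edge in one and a thiophene edge with its amino group in the other. These are different molecules, so a gap in barrier need not come from the axis alone.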